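`C[N:5]1[C:8](=[O:2])[C:4](=[O:10])[CH:7]=[C:6]1c1ccc(-c2ncco2)cc1`

A methyl group sits on the ring nitrogen N5 of the reactant, and a phenyl group sits on the neighbouring ring carbon C6; that phenyl group carries an oxazole ring at its para position. N5 is also bonded to the carbonyl carbon C8, which bears O2, and C8 is bonded to a second carbonyl carbon, C4, which bears O10. The two carbonyl groups therefore stand side by side in the ring, with C8 between N5 and C4. C4 is bonded to C7, the one ring carbon that bears a hydrogen, and C7 is joined to C6 by a double bond. The pyrrole-dione ring of the reactant has five atoms. The step as drawn is `C[N:5]1[C:8](=[O:2])[C:4](=[O:10])[CH:7]=[C:6]1c1ccc(-c2ncco2)cc1>>C/[N:5]=[C:6](\c1ccc(-c2ncco2)cc1)[CH:7]=[C:4]=[O:10].[C-:8]#[O+:2]`. The step drawn here, read from left to right, is a loss of carbon monoxide from a pyrrole-2,3-dione to an imidoylketene.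

Two bonds break, N5-C8 and C8-C4, and both of them are bonds to C8. With these two bonds gone, the ring is open and C8 has no bond left to the organic fragment. C8 departs with O2 as a separate molecule, and C8-O2 rises to a triple bond, drawn with a formal negative charge on C8 and a formal positive charge on O2. In the open-chain product, N5-C6 rises to a double bond, and N5 now bears only this double bond and the methyl group. C7-C6 drops to a single bond, and C4-C7 rises to a double bond. C4 now bears two double bonds, one to C7 and one to O10. C6 keeps the phenyl group with its oxazole ring, and C7 keeps its hydrogen.

Electronic energies in the gas phase, barriers from the reactant at its lowest located minimum; both levels on geometries from B3LYP-D3(BJ)/def2-SVP. -4.7 kcal/mol: by so much this step's barrier moves from B3LYP-D3(BJ)/def2-SVP, 45.5 kcal/mol, to B3LYP-D3(BJ)/def2-TZVP, 40.8 kcal/mol. For that change the class's median is -5.1 kcal/mol over 125 steps computed alike; eight of ten lie between -5.6 kcal/mol and -4.6 kcal/mol; this step lies inside that span. The barrier at B3LYP-D3(BJ)/def2-SVP with the class's median added came within 0.5 kcal/mol of the barrier at B3LYP-D3(BJ)/def2-TZVP in eight of ten or more of these steps: allow for as much on a next step of the class. For this step too the sum came within the allowance: 40.4 kcal/mol, 0.4 kcal/mol from its barrier at B3LYP-D3(BJ)/def2-TZVP; without the median added the miss is 4.7 kcal/mol; this step is itself among the 125 steps counted.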